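`COC[C@H:7](C)[C:5](=O)[N:2]=[N+:8]=[N-:1]>>COC[C@H:7](C)[N:2]=[C:5]=O.[N:8]#[N:1]`

`CN(C)C(=O)[C@@H:7](C)[C:5](=O)[N:2]=[N+:8]=[N-:1]>>CN(C)C(=O)[C@@H:7](C)[N:2]=[C:5]=O.[N:8]#[N:1]`

As drawn, from left to right, either reaction is a Curtius rearrangement.

The single change between the two structures is the group on C7: a methoxymethyl group in the methoxymethyl member, a dimethylcarbamoyl group in the dimethylcarbamoyl member. In the methoxymethyl member a methylene carbon joins C7 and carries a methoxy oxygen; in the dimethylcarbamoyl member a carbonyl carbon joins C7 and carries a dimethylamino nitrogen. Everything else is shared. Each reactant is an acyl azide: C7 also bears a hydrogen and a methyl group and is bonded to the carbonyl carbon C5, and C5 is bonded to the azide chain N2, N8, N1. In both reactions one bond forms and two break. C7-N2 forms, C7-C5 breaks and N2-N8 breaks, leaving C7 on N2 in place of C5. C5-N2 rises to a double bond, and N8-N1 to a triple bond. The changed group stands directly on C7, an atom that gains one bond and loses another, and it stays on C7 throughout. Each member gives an isocyanate, with C7 on N2, N2 double-bonded to C5 and C5 double-bonded to its oxygen. The second product is dinitrogen, made of N8 and N1.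

Each structure is optimised at B3LYP-D3(BJ)/def2-SVP, and the harmonic frequencies are computed on it at the same level; the numbers compared are barriers at B3LYP-D3(BJ)/def2-SVP in the gas phase; a barrier means, for both members, the height above the reactant at its lowest located minimum; which barrier is the lower is said only for gaps over 1.0 kcal/mol; 298.15 K and 1 atm, ideal gas, are the conditions of the free energies.

The methoxymethyl member's barrier stands at 35.7 kcal/mol and the dimethylcarbamoyl member's at 34.7 kcal/mol in electronic energy: the two lie 1.0 kcal/mol apart, too close to call.

In free energy the calculation gives 32.4 kcal/mol for the methoxymethyl member and 30.4 kcal/mol for the dimethylcarbamoyl member; the gap is 2.0 kcal/mol, and the lower barrier is the dimethylcarbamoyl member's.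

The barriers move by -3.3 kcal/mol for the methoxymethyl member and by -4.3 kcal/mol for the dimethylcarbamoyl member between electronic energy and free energy; the dimethylcarbamoyl member's barrier less the methoxymethyl member's makes a gap of -1.0 kcal/mol before the change and of -2.0 kcal/mol after, a move of 1.0 kcal/mol.

With 297 pairs of 203 reactions of this class counted, 3.7 kcal/mol is the median size of a barrier's move and 0.4 kcal/mol that of a gap's; eight of ten gaps move by 0.6 kcal/mol or less; where the gap is called in electronic energy, in 146 pairs, the order holds in free energy in 126, turns in none and is too close to call in 20; this pair is one of those counted.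

Turning to a further pair of the class, carry the gap over from electronic energy to free energy unchanged and allow 0.6 kcal/mol, which covers eight cases of ten; a barrier by itself moves by 3.7 kcal/mol in the median, at least twice as far as a gap (0.4 kcal/mol); the 0.6 kcal/mol comes from the spread of the gaps' moves and says nothing of the error of the harmonic treatment.

For this pair the gap's move is 1.0 kcal/mol: beyond the 0.6 kcal/mol that covers eight cases of ten; too close to call in electronic energy, the pair's order is called in free energy: the dimethylcarbamoyl member has the lower barrier.

How often such an estimate holds was counted on some computed cases of the class; for further cases it may hold less often.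

The electronic barriers are better taken from ωB97M-V/def2-TZVP, which on the same geometries gives 27.9 kcal/mol for the methoxymethyl member and 27.8 kcal/mol for the dimethylcarbamoyl member.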